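The question is how high the barrier of the step `[H]/N=[CH:7]/[OH:3].C=[CH2:6]>>[H]/N=[CH:7]/[CH:6]=C.[OH2:3]` stands and what its transition state looks like. The forecaster could see the structures, the bonds that change, the level, the medium and what was asked, and it could see no number of the calculation. Partner A is `C=[CH2:6]`, which bears H6 and C6, and partner B is `[H]/N=[CH:7]/[OH:3]`, which bears O3 and C7. In the drawn structures, C7-C6 and O3-H6 form, and C6-H6 and C7-O3 break. H6 passes from C6 to O3, and C6 takes the place of O3 on C7. The reacting atoms make a ring of four atoms at the transition state.

The forecaster pictured a hard ring, with H6 forced nearly in line between a carbon and an oxygen. It reasoned that partner A would have to bend to reach C7. The forecaster thought that nothing in the structures would offer relief. It judged that an unsubstituted partner A would gain little charge stabilization. It judged that partner B would gain little either, with no polarizing substituent beyond its nitrogen. The forecaster argued that the nitrogen lone pair could help push out the hydroxyl group, but that this help would be modest in a neutral process without a proton donor. It expected a barrier above typical pericyclic values, in the range where four-center exchanges of closed-shell molecules fall. The forecaster reasoned that a hydrogen transfer would be roughly midway with a high barrier and a small overall energy change. It expected a small change here from trading a carbon-oxygen and a carbon-hydrogen bond for a carbon-carbon and an oxygen-hydrogen bond, with the new conjugation as a mild bonus. It expected C6-H6 to be stretched and O3-H6 to be still long at the transition state. The forecaster concluded that the transition state would sit centrally between the complex and the products.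

The calculation now takes over, and the energy comes first. Barriers are counted from the complex of the two partners; unless something else is named they are given in electronic energy, in the gas phase, at ωB97M-V/def2-TZVP//B3LYP-D3(BJ)/def2-SVP. For the passage through the ring of four atoms the calculation arrives at a barrier of 89.6 kcal/mol in electronic energy above the complex of the two partners at ωB97M-V/def2-TZVP//B3LYP-D3(BJ)/def2-SVP in the gas phase. The blind forecast of 68.0 kcal/mol for the barrier in electronic energy above the complex of the two partners at ωB97M-V/def2-TZVP//B3LYP-D3(BJ)/def2-SVP in the gas phase lies 21.6 kcal/mol under the calculated value. The step as a whole has a reaction energy in electronic energy between the minima at the two ends of the path at ωB97M-V/def2-TZVP//B3LYP-D3(BJ)/def2-SVP in the gas phase that comes to 0.5 kcal/mol.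

Next comes the geometry, with the moving hydrogen. At C6 the path shows C6-H6 at 1.10 Å at the reactant end of the path and C6-H6 at 1.46 Å at the transition state. The forecast of 1.35 Å for C6-H6 is 0.11 Å shorter than the calculated value. At O3 the path shows O3-H6 at 1.16 Å and O3-H6 at 0.97 Å at the product end of the path. The blind forecast of 1.25 Å for O3-H6 at the transition state is 0.09 Å longer than the calculated value and counts as a hit. The other two edges of the ring meet at C7. For the carbon-carbon edge the optimised structure has C7-C6 at 1.90 Å and C7-C6 at 1.47 Å at the product end of the path. For the carbon-oxygen edge it has C7-O3 at 1.59 Å at the transition state and C7-O3 at 1.33 Å at the reactant end of the path.

The remaining measure is the bond order. By bond order is meant the Wiberg bond order in the IAO basis, by charge the IAO charge, at B3LYP-D3(BJ)/def2-SVP. For the new bonds, the bond order of C7-C6 at the transition state, 0.51, and that of O3-H6, 0.47, are about the same. For the old bonds, the bond order of C7-O3 at the transition state, 0.68, is larger than that of C6-H6, 0.31. Counted as progress, C6-H6 has covered 68% of the way to its product bond order at the transition state, and C7-O3 has covered 39% of the way to its product bond order. On the new bonds, C7-C6 has covered 47% of the way to its product bond order, and O3-H6 has covered 53% of the way to its product bond order. Set side by side, at the transition state, C7-C6 is less advanced than C6-H6, and at the transition state, C7-O3 is less advanced than C6-H6. The four forming and breaking bonds have made 52% of their change in bond order on average at the transition state, with a synchronicity of 0.89 at the transition state. Along the path the bonds change in one stage. The blind forecast that the transition state would be central holds: the transition state is central.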